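The forecaster thought of one cyclic event on seeing the structures: two hydrogens on neighbouring nitrogens would pass to the two ends of a carbonyl group.

What is bonded to what? Partner A is `[NH2:8][NH:6]O`, which bears H8, N6, H6 and N8, and partner B is `[CH2:4]=[O:1]`, which bears O1 and C4. In partner A, N6 carries the hydroxy group and H6, and its neighbour N8 carries H8. In partner B, C4 is doubly bonded to O1. The products place H6 on C4 and the former H8 on O1. Thus C4-H6 and O1-H8 form, while H6-N6 and H8-N8 break. N6-N8 rises to a double bond, and C4-O1 drops to a single bond. The reacting atoms form a ring of six atoms at the transition state.

How high should the climb be? The forecaster reasoned that two strong nitrogen-hydrogen bonds had to stretch at once. It reasoned that the ring should also force the hydrogens into a near-linear arrangement. From these two costs it guessed a figure for the barrier above the complex of the two partners.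

Where should the transition state lie, and what should it look like? The forecaster reasoned that removing the hydrogens from the nitrogens should cost roughly what adding them to the carbonyl would return. It concluded that the transition state should be central. It expected a hydride-like transfer to carbon and a proton-like transfer to oxygen. It expected C4-H6 to stay long since the new carbon-hydrogen bond should lag. It expected O1-H8 to be somewhat shorter since transfer to the basic carbonyl oxygen should run slightly ahead.

Now the energies. Energies are given in electronic energy at ωB97M-V/def2-TZVP//B3LYP-D3(BJ)/def2-SVP in the gas phase, unless something else is named, and a barrier is counted from the complex of the two partners. For a first look there is a 20.9 kcal/mol barrier in electronic energy above the separated molecules at B3LYP-D3(BJ)/def2-SVP in the gas phase. Next stands a 35.1 kcal/mol barrier in electronic energy above the complex of the two partners at ωB97M-V/def2-TZVP//B3LYP-D3(BJ)/def2-SVP in the gas phase. The blind forecast of 30.0 kcal/mol for the barrier in electronic energy above the complex of the two partners at ωB97M-V/def2-TZVP//B3LYP-D3(BJ)/def2-SVP in the gas phase lies 5.1 kcal/mol under the calculated value. Between the two ends of the step lies a -17.8 kcal/mol reaction energy in electronic energy between the minima at the two ends of the path at ωB97M-V/def2-TZVP//B3LYP-D3(BJ)/def2-SVP in the gas phase. At this level and between these minima, the step is more downhill than the rough balance of cost and return that the forecaster expected.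

What goes into the climb? It takes 45.8 kcal/mol of electronic energy to distort partner A into its transition-state shape at B3LYP-D3(BJ)/def2-SVP in the gas phase. It takes 13.9 kcal/mol of electronic energy to distort partner B into its transition-state shape at B3LYP-D3(BJ)/def2-SVP in the gas phase. Against these stands an electronic interaction energy of -38.9 kcal/mol between the two distorted partners at the transition state at B3LYP-D3(BJ)/def2-SVP in the gas phase.

Which way does charge move between the partners? For the charges and bond orders that come now, charges are IAO charges and bond orders are Wiberg bond orders in the IAO basis, at B3LYP-D3(BJ)/def2-SVP. The gap from the HOMO of partner B to the LUMO of partner A at B3LYP-D3(BJ)/def2-SVP, 8.7 eV, is larger than the gap from the HOMO of partner A to the LUMO of partner B at B3LYP-D3(BJ)/def2-SVP, 5.1 eV. Partner A has given up 0.29 e of charge at the transition state, and partner B has taken up 0.29 e of charge at the transition state.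

What does the saddle point look like? It is a true saddle point, with a single imaginary frequency of 1447i cm-1. The optimised structure has a C4-H6 distance of 1.34 Å at the transition state. The forecast of 1.40 Å for C4-H6 is 0.06 Å longer than the calculated value and counts as a hit. The other new bond to hydrogen comes with an O1-H8 distance of 1.33 Å. The forecast of 1.28 Å for O1-H8 is 0.05 Å shorter than the calculated value and counts as a hit. The two bonds that break begin the path with an H6-N6 distance of 1.02 Å at the reactant end of the path and an H8-N8 distance of 1.02 Å. At the saddle point they stand at an H6-N6 distance of 1.32 Å at the transition state and an H8-N8 distance of 1.17 Å.

How far have the bonds come there? The two new bonds to hydrogen show a C4-H6 bond order of 0.46 and an O1-H8 bond order of 0.32. The two bonds that break show an H6-N6 bond order of 0.46 and an H8-N8 bond order of 0.58. By these bond orders the transfer to carbon leads, so the guess that it would lag behind the transfer to oxygen does not hold. The remaining pair carries an N6-N8 bond order of 1.32 and a C4-O1 bond order of 1.36. The four forming and breaking bonds have made 44% of their change in bond order on average, with a synchronicity of 0.93 at the transition state. The path runs in two stages through a single transition state, with no minimum between them. On the place of the saddle point along the path, the blind forecast that the transition state would be central holds: the saddle point is central.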